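Look at `C[N+:1](C)([O-:9])[CH2:5][C:6]#[C:7]c1ccoc1>>C[N:1](C)[O:9][C:7](c1ccoc1)=[C:6]=[CH2:5]`: you have to make C7-O9 and you have to break C5-N1. The step drawn here, read from left to right, is a [2,3] shift of propargylamine N-oxides to O-allenyl hydroxylamines. What is the molecule on the left? It is neutral overall and carries two formal charges, plus on N1 and minus on O9. N1 has four substituents: two methyl groups, O9 and the methylene carbon C5. From C5 you walk to C6, and C6 is joined to C7 by a triple bond. C7 carries a furan ring, bound through a ring carbon that has one ring carbon between it and the ring oxygen. What do you see on the right? You see a molecule with no formal charges, in which N1 has three substituents: its two methyl groups and O9. O9 has two neighbours, N1 and C7. C7 holds the furan ring and O9, and C5 is a methylene end. What lies between those two carbons? C6-C5 rises to a double bond, and C7-C6, drawn triple in the reactant, is drawn double in the product: C7, C6 and C5 are an allene. All energies are electronic energies in the gas phase; a reaction energy is the difference between the reactant and the product, each at its lowest located minimum; both levels are run on one set of geometries, from B3LYP-D3(BJ)/def2-SVP. This step's reaction energy reads -19.7 kcal/mol at B3LYP/def2-SVP and -18.8 kcal/mol at B3LYP-D3(BJ)/def2-SVP: the reaction energy shifts by +0.9 kcal/mol. In this class, with 36 steps counted, the same change of level shifts the reaction energy by +2.6 kcal/mol in the median, by +0.5 kcal/mol to +3.1 kcal/mol in eight of ten; not among those counted, this step lies inside that span. For a further step of this class, add 2.6 kcal/mol to the value at B3LYP/def2-SVP, and the result estimates that step's reaction energy at B3LYP-D3(BJ)/def2-SVP, usually to within 2.1 kcal/mol (how far that span reaches from its median); the margin is on the shift between the two levels alone, not on how accurate either level is; a margin of more than half the median (2.1 kcal/mol on 2.6 kcal/mol) leaves the sign of the shift settled in eight cases of ten and its size open between +0.5 kcal/mol and +3.1 kcal/mol: what carries over is which way, not how far. This step by the rule: -19.7 kcal/mol plus 2.6 kcal/mol comes to -17.1 kcal/mol; the value computed at B3LYP-D3(BJ)/def2-SVP is -18.8 kcal/mol; the difference, 1.7 kcal/mol, is inside the margin; the rule aside, only 0.9 kcal/mol separates the value at B3LYP/def2-SVP from the value at B3LYP-D3(BJ)/def2-SVP: the estimate lies further off than that.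

How often such an estimate holds was counted on some computed cases of the class; for further cases it may hold less often.

For steps of this kind the more reliable ωB97M-V/def2-TZVP puts the reaction energy about 6 kcal/mol higher than B3LYP-D3(BJ)/def2-SVP does, which would make it about -13 kcal/mol for this step.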